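`O=c1o[cH:6][cH:5][cH:3][c:9]1Cl.CS[C:2]#[CH:4]>>CS[C:2]1=[CH:4][C@:9]2(Cl)C(=O)O[C@H:6]1[CH:5]=[CH:3]2`

`CO[c:9]1c(=O)o[cH:6][cH:5][cH:3]1.CS[C:2]#[CH:4]>>CO[C@@:9]12C(=O)O[C@@H:6]([CH:5]=[CH:3]1)[C:2](SC)=[CH:4]2`

As drawn, from left to right, either reaction is a Diels-Alder reaction of a 2-pyrone with an alkyne.

The single change between the two structures is the group on C9: a chlorine atom in the chloro member, a methoxy group in the methoxy member. Everything else in the drawings is common to both. The pyrone is a six-membered ring of five carbons and one oxygen, a lactone whose carbonyl carbon stands between the ring oxygen and C9; from C9 the ring continues through C3 and C5 to C6, which is bonded to the ring oxygen. The partner in both reactions is a terminal alkyne, with a methylthio group on C2 and a hydrogen on C4. Two bonds form, C9-C4 and C6-C2, and as drawn no bond breaks. C9-C3 and C5-C6 drop to single bonds, C3-C5 rises to a double bond, and C4-C2 goes from a triple to a double bond. The changed group stands on a reacting atom: C9 gains the bond to C4 and keeps its substituent. Each product is a bicyclic lactone with bridgeheads C9 and C6, joined by three bridges: the C3-C5 alkene, the C4-C2 alkene bearing the methylthio group, and the lactone unit of carbonyl carbon and oxygen.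

Either member's barrier starts from the separated molecules; gaps of 1.0 kcal/mol or less are left uncalled; both media are asked on one set of geometries, optimised in the gas phase; the barriers are told in electronic energy, all of them at B3LYP-D3(BJ)/def2-SVP. The barriers in the gas phase are 15.2 kcal/mol for the chloro member and 14.9 kcal/mol for the methoxy member; at 0.3 kcal/mol apart the two are too close to call. In a conductor-like polarizable continuum model of acetonitrile one finds a barrier of 17.1 kcal/mol for the chloro member and of 18.8 kcal/mol for the methoxy member; between the two lies a gap of 1.7 kcal/mol, the chloro member being the lower. The barriers move by +1.9 kcal/mol for the chloro member and by +3.9 kcal/mol for the methoxy member between the gas phase and the conductor-like model of acetonitrile; the gap between the two, counted as the methoxy member's barrier less the chloro member's, changes from -0.3 kcal/mol to +1.7 kcal/mol, by 2.0 kcal/mol. For the 533 pairs counted in this class, which 315 reactions make up, 1.2 kcal/mol is the median size of a barrier's move and 0.5 kcal/mol that of a gap's; eight of ten gaps move by 0.9 kcal/mol or less; among the 344 pairs with a called gap in the gas phase the order is the same in the conductor-like model of acetonitrile for 308, the other way round for none and too close to call for 36; the count holds this pair too. Turning to a further pair of the class, the gap in the gas phase stands for the gap in the conductor-like model of acetonitrile, give or take 0.9 kcal/mol in eight cases of ten; a barrier by itself moves by 1.2 kcal/mol in the median, at least twice as far as a gap (0.5 kcal/mol); how true the continuum model is lies outside these numbers. For this pair the gap's move is 2.0 kcal/mol: beyond the 0.9 kcal/mol of eight in ten; in the gas phase the two are too close to call; in the conductor-like model of acetonitrile the chloro member has the lower barrier.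

How often such an estimate holds was counted on some computed cases of the class; for further cases it may hold less often.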